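As drawn, `[S-:9][N+:5]#[C:8]c1ccccc1` carries its phenyl group on C8, and C8 is joined through N5 to a terminal sulfur, S9; N5 bears a formal positive charge and S9 a formal negative one. In `[CH2:2]=[CH:6]OC` the methoxy group sits on C6, while the other carbon of the double bond, C2, is a methylene end. The product `CO[C@@H:6]1[CH2:2][S:9][N:5]=[C:8]1c1ccccc1` is a five-membered ring of C6, C8, N5, S9 and C2, with the phenyl group on C8 and the methoxy group on C6. Two bonds form in the same step, C8-C6 and S9-C2. C6-C2 drops to a single bond, and C8-N5, drawn as a triple bond in the reactant, is drawn as a double bond in the product.

How high does the saddle point of this step lie, what reaction energy goes with it, and how far do these numbers differ from one level to another? The level is B3LYP-D3(BJ)/def2-SVP in the gas phase and the energies are given in electronic energy, unless something else is named; a barrier is counted from the separated molecules. The saddle point and the minima on both sides were optimised at that level, and every further level here is a single point on those geometries. For the step, the calculation finds a barrier in electronic energy above the separated molecules at B3LYP-D3(BJ)/def2-SVP in the gas phase that comes to 8.3 kcal/mol. Beside it stands a reaction energy in electronic energy between the separate, relaxed molecules of the two sides at B3LYP-D3(BJ)/def2-SVP in the gas phase that comes to -39.5 kcal/mol.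

What does a second level make of the same structures? Here the calculation has a barrier in electronic energy above the separated molecules at M06-2X/6-311+G(d,p)//B3LYP-D3(BJ)/def2-SVP in the gas phase that comes to 13.3 kcal/mol. For the step as a whole, this comes with a reaction energy in electronic energy between the separate, relaxed molecules of the two sides at M06-2X/6-311+G(d,p)//B3LYP-D3(BJ)/def2-SVP in the gas phase that comes to -42.9 kcal/mol. How large is the shift against the level of the optimisation? Set against B3LYP-D3(BJ)/def2-SVP, M06-2X/6-311+G(d,p)//B3LYP-D3(BJ)/def2-SVP raises the barrier, counted from the separated molecules, by 5.0 kcal/mol, both in electronic energy in the gas phase.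

A third level remains, again as a single point on those geometries. It brings a barrier in electronic energy above the separated molecules at ωB97M-V/def2-TZVP//B3LYP-D3(BJ)/def2-SVP in the gas phase that comes to 13.4 kcal/mol. The step as a whole then stands at a reaction energy in electronic energy between the separate, relaxed molecules of the two sides at ωB97M-V/def2-TZVP//B3LYP-D3(BJ)/def2-SVP in the gas phase that comes to -47.2 kcal/mol. And the shift at this last level? Set against B3LYP-D3(BJ)/def2-SVP, ωB97M-V/def2-TZVP//B3LYP-D3(BJ)/def2-SVP raises the barrier, counted from the separated molecules, by 5.1 kcal/mol, both in electronic energy in the gas phase.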